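`CC[C@@H:6](C)[C:1](=O)[CH:5]=[N+:3]=[N-:8]`

Look at the bonds that have to be made and broken, C6-C5 to be made, C6-C1 and C5-N3 to be broken, in this reaction: `CC[C@@H:6](C)[C:1](=O)[CH:5]=[N+:3]=[N-:8]>>CC[C@@H:6](C)[CH:5]=[C:1]=O.[N:3]#[N:8]`. As drawn, from left to right, this step is a Wolff rearrangement.

What are you looking at on the left? One molecule, a diazo ketone. C1 is the carbonyl carbon: it carries the oxygen and has two carbon neighbours, C6 and C5. C6 is a stereocentre with a hydrogen, a methyl group and an ethyl group, and its fourth bond runs to C1. C5 carries one hydrogen and a double bond to N3. N3 has a formal plus charge and a double bond to N8, and N8 has a formal minus charge.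

What has to change? C6 exchanges one partner for another: C6-C1 breaks and C6-C5 forms, while the hydrogen, the methyl group and the ethyl group stay on C6. The drawing keeps the arrangement at C6, with C5 in the place of C1. C5-N3 breaks as well, and with it the two nitrogens part from the carbon skeleton. And C1-C5? Drawn as a single bond on the left, it rises to a double bond. N3-N8, drawn as a double bond on the left, is a triple bond on the right.

What stands on the right, then? Two molecules: dinitrogen, made of N3 and N8 with their formal charges gone, and a ketene, in which C1 bears the oxygen and C5 by double bonds, and C5 bears a hydrogen and C6.

B3LYP-D3(BJ)/def2-SVP, gas phase, for energies, geometries and harmonic frequencies alike; in this class one molecule passes through the saddle point, and both barriers count from the reactant at its lowest located minimum. The energy that vibrations keep at absolute zero, the zero-point energy, differs between starting point and saddle point: that difference is added. The barrier goes from 42.1 kcal/mol in electronic energy to 38.8 kcal/mol with zero-point energy: by -3.3 kcal/mol. 104 reactions counted for the class: a median correction of -3.6 kcal/mol, four in five between -3.9 kcal/mol and -3.3 kcal/mol. What to try on a further reaction of the class: take off 3.6 kcal/mol, allow a margin of 0.3 kcal/mol; at least four cases in five stayed inside that. For this reaction the median correction gives 38.5 kcal/mol, the computed barrier 38.8 kcal/mol: a gap of 0.3 kcal/mol, inside the margin.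

How often such an estimate holds was counted on some computed cases of the class; for further cases it may hold less often.

This step's electronic barrier is better taken from ωB97M-V/def2-TZVP, which on the same geometries gives 33.8 kcal/mol.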